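Reading the drawing: `c1cc2cc(ccc2cc1)-c1c2[C@H](C(=C(Oc2[nH]n1)N)C#N)c1c(O)ccc(OC[CH:1]=[CH2:4])[c:9]1>>c12ccc(O)c([C@@H]3c4c(OC(=C3C#N)N)[nH]nc4-c3cc4c(cccc4)cc3)[c:9]2[CH2:4][CH:1]CO1`. C9 is an aromatic ring carbon with an open valence and no hydrogen. It sits between the ring carbon that bears the allyloxy oxygen and the ring carbon that bears the stereocentre. C4 is the terminal methylene of the allyl group and is double-bonded to C1. The other neighbour of C1 is the methylene attached to that oxygen. One bond forms, C4-C9, and C4-C1 becomes a single bond. In the product C1 carries the open valence.

This is a six-membered ring closure by an aryl radical onto an allyl group.

The forecaster reasoned that an unstabilised aryl radical should add to an unactivated alkene with a very small intrinsic barrier. It judged that reaching the terminal carbon needs a fairly tight approach, and it thought that this cost should be moderate. It thought that the neighbouring oxygen should help slightly. The forecaster expected an early transition state, and it reasoned that the forming bond should be long there.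

Now the geometry, bond by bond. The alkene bond comes in with a C4-C1 length of 1.32 Å in the path's first minimum. Next stands C4-C1 at 1.35 Å in the transition state, and beside it C4-C9 at 2.32 Å at the transition state. The forecast of 2.32 Å for C4-C9 is exactly the calculated value. The closed ring carries C4-C9 of length 1.52 Å at the path's product end and C4-C1 at 1.48 Å at the path's end.

How high is the climb? Values are gas-phase electronic energy, counted from the reactant-side minimum. Both energies and geometries were computed with a neural network potential, OrbMol v2. The step needs a 6.5 kcal/mol barrier. The blind forecast of 7.0 kcal/mol for the barrier lies 0.5 kcal/mol over the calculated value. For the overall balance, the step comes with a reaction energy that comes to -34.6 kcal/mol between the minima at either end. The path began from a single initial conformer. The potential imitates ωB97M-V in def2-TZVPD.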